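Question: what separates the chair and the boat transition state of the rearrangement `FC(F)(F)C(F)(F)[C:8]([CH2:6][O:2][CH:3]=[CH2:9])=[CH2:7]>>FC(F)(F)C(F)(F)[C:8](=[CH2:6])[CH2:7][CH2:9][CH:3]=[O:2]`, and how far apart do their barriers lie?

The reactant `FC(F)(F)C(F)(F)[C:8]([CH2:6][O:2][CH:3]=[CH2:9])=[CH2:7]` is an ether, with O2 between C3 and C6. C3 belongs to a vinyl group and is double-bonded to the terminal methylene C9. C6 is a methylene joined to C8, and C8 is double-bonded to the terminal methylene C7. The pentafluoroethyl group stands on C8, the middle carbon of the unit C6, C8, C7, and it is the one substituent on these reacting atoms. The two terminal carbons C7 and C9 are the atoms that become joined, and the drawn product is the aldehyde `C=C(CCC=O)C(F)(F)C(F)(F)F`.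

Reading the two structures against each other gives the bond changes. C9-C7 forms and O2-C6 breaks. C3-O2 rises to a double bond and C6-C8 rises to a double bond. C9-C3 drops to a single bond and C8-C7 drops to a single bond. The fork lies in the shape, and the list of bonds is common to both paths. The reacting atoms form a ring of six atoms, a chair on the one path and a boat on the other.

From the structures alone, one would expect the two shapes to part over how this ring is arranged. The forecaster pictured the chair as staggered, with the hydrogens on C3, C6 and C9 out of eclipse. It reasoned that the boat would eclipse its partial bonds and set the forming and breaking bonds syn. The forecaster argued that repulsion between these bonds would put the boat above the chair. The methylene hydrogens on C6 and C7 should also be pushed against those on C3 and C9 in the boat. The forecaster thought that the pentafluoroethyl group on C8 would project outward in both shapes. Its electron-withdrawing pull should act equally on the two paths. The forecaster judged that the group would leave the gap unnarrowed. The forecaster expected that the chair path would have the lower barrier, by a margin of the size it judged usual for open-chain rearrangements of this type.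

The level is ωB97M-V/def2-TZVP//B3LYP-D3(BJ)/def2-SVP in the gas phase and the energies are given in electronic energy, unless something else is named; a barrier is counted from the reactant at its lowest located minimum. On the order of the two barriers, the blind forecast that the chair path would have the lower barrier holds: the barrier in electronic energy above the reactant at its lowest located minimum at ωB97M-V/def2-TZVP//B3LYP-D3(BJ)/def2-SVP in the gas phase on the boat path, 36.1 kcal/mol, is higher than that on the chair path, 31.0 kcal/mol. As for the size of the separation, the blind forecast of 5.0 kcal/mol for the gap by which the chair path would lie below the other, both barriers taken in electronic energy above the reactant at its lowest located minimum at ωB97M-V/def2-TZVP//B3LYP-D3(BJ)/def2-SVP in the gas phase, came out 0.1 kcal/mol too small, which counts as a hit.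

Between the two saddle points, the barrier in electronic energy above the reactant at its lowest located minimum at ωB97M-V/def2-TZVP//B3LYP-D3(BJ)/def2-SVP in the gas phase of the boat path lies 5.1 kcal/mol above that of the chair path. On these barriers, the chair path is favoured over the boat path, of the paths computed.

What, then, sets the two transition states apart? Bond orders and charges are the place to look. The bond orders are of Wiberg's kind, in the IAO basis and the charges are IAO charges, at B3LYP-D3(BJ)/def2-SVP. Where does each transition state stand on its path? The transition state is central in both paths. How far have the bonds changed, and how is the charge spread over the ring? The two paths are about the same in the mean share of their change in bond order that the two forming and breaking bonds have made, the charge on O2, the charge on C6, the charge on C7 and the synchronicity, all at the transition state. The charges differ at the vinyl terminus: the charge on C9 at the chair transition state, -0.31 e, is more positive than that at the boat transition state, -0.34 e.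

Both paths end in the aldehyde drawn above. For the overall change, the reaction energy in electronic energy between the separate, relaxed molecules of the two sides at ωB97M-V/def2-TZVP//B3LYP-D3(BJ)/def2-SVP in the gas phase on the chair path, -18.6 kcal/mol, and that on the boat path, -18.6 kcal/mol, are about the same.

A second pair of barriers comes last: the barrier in electronic energy above the reactant at its lowest located minimum at B3LYP-D3(BJ)/def2-SVP in the gas phase on the chair path, 26.9 kcal/mol, is lower than that on the boat path, 31.1 kcal/mol.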